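In the step `C[C:7](=O)[O:9]/[CH:1]=[C:6](/CC#N)[C:4](C)=[O:3]>>C[C:7](=O)[O:3]/[C:4](C)=[C:6](/CC#N)[CH:1]=[O:9]`, the left side carries an acetyl group on O9, with C7 as its carbonyl carbon. O9 is bonded to C1, which bears one hydrogen and a double bond to C6. C6 carries the cyanomethyl group and C4, and C4 carries a methyl group and the ketone oxygen O3. On the right side, the acetyl group sits on O3, and O9 is the oxygen of an aldehyde group on C1. As drawn, from left to right, this step is a 1,5-shift of an acyl group between the two oxygens of an enol ester of a 1,3-dicarbonyl compound. Reading the two sides against each other, O3-C7 forms, O9-C7 breaks, C1-O9 rises to a double bond, C4-C6 rises to a double bond, O3-C4 drops to a single bond and C6-C1 drops to a single bond.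

The forecaster pictured a cyclic transition state with C7 bridging the two oxygens and briefly tetrahedral. It reasoned that the distortion of C7 toward tetrahedral geometry and a partial interruption of the conjugation of the chain would make up the cost of the barrier. The forecaster reasoned that a free ketone carbonyl would be better stabilised than a free aldehyde carbonyl and so would disfavour the product. It expected the tetrasubstituted alkene of the product to favour it and the two effects to largely cancel, with the product ending uphill.

The level is ωB97M-V/def2-TZVP//B3LYP-D3(BJ)/def2-SVP in the gas phase and the energies are given in electronic energy, unless something else is named; a barrier is counted from the reactant at its lowest located minimum. The calculation arrives at a barrier of 20.0 kcal/mol in electronic energy above the reactant at its lowest located minimum at ωB97M-V/def2-TZVP//B3LYP-D3(BJ)/def2-SVP in the gas phase. On the height of the saddle point, the blind forecast of 31.0 kcal/mol for the barrier in electronic energy above the reactant at its lowest located minimum at ωB97M-V/def2-TZVP//B3LYP-D3(BJ)/def2-SVP in the gas phase came out 11.0 kcal/mol too high.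

Zero-point energy comes in next, with a barrier of 19.3 kcal/mol in electronic energy with zero-point energy above the reactant at its lowest located minimum at ωB97M-V/def2-TZVP//B3LYP-D3(BJ)/def2-SVP in the gas phase. In enthalpy the step shows a barrier of 18.7 kcal/mol in enthalpy above the reactant at its lowest located minimum at ωB97M-V/def2-TZVP//B3LYP-D3(BJ)/def2-SVP in the gas phase. Going from electronic energy to enthalpy at B3LYP-D3(BJ)/def2-SVP in the gas phase lowers the barrier, counted from the reactant at its lowest located minimum, by 1.3 kcal/mol. Free energy gives a barrier of 20.7 kcal/mol in free energy (harmonic, 1 atm) above the reactant at its lowest located minimum at ωB97M-V/def2-TZVP//B3LYP-D3(BJ)/def2-SVP in the gas phase. Going from electronic energy to free energy (harmonic, 1 atm) at B3LYP-D3(BJ)/def2-SVP in the gas phase moves the barrier, counted from the reactant at its lowest located minimum, by 0.7 kcal/mol, which counts as about the same. Low modes treated after Grimme give a barrier of 20.2 kcal/mol in free energy (low modes after Grimme, 1 atm) above the reactant at its lowest located minimum at ωB97M-V/def2-TZVP//B3LYP-D3(BJ)/def2-SVP in the gas phase. The standard state of a free energy for a dissolved species is the reference concentration at which that free energy is quoted, as the reference pressure is for a gas. On the molar standard state, the two treatments show a barrier of 20.7 kcal/mol in free energy (harmonic, 1 M) above the reactant at its lowest located minimum at ωB97M-V/def2-TZVP//B3LYP-D3(BJ)/def2-SVP in the gas phase and a barrier of 20.2 kcal/mol in free energy (low modes after Grimme, 1 M) above the reactant at its lowest located minimum at ωB97M-V/def2-TZVP//B3LYP-D3(BJ)/def2-SVP in the gas phase.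

The minimum at the reactant end of the path is a starting point of its own, and from it the climb comes out as a barrier of 14.5 kcal/mol in electronic energy above the minimum at the reactant end of the path at ωB97M-V/def2-TZVP//B3LYP-D3(BJ)/def2-SVP in the gas phase.

The path ends with a reaction energy in electronic energy between the minima at the two ends of the path at ωB97M-V/def2-TZVP//B3LYP-D3(BJ)/def2-SVP in the gas phase that comes to 0.7 kcal/mol. The geometry method shows a reaction energy in electronic energy between the minima at the two ends of the path at B3LYP-D3(BJ)/def2-SVP in the gas phase that comes to 0.1 kcal/mol. The two sides show a reaction energy in electronic energy between the separate, relaxed molecules of the two sides at ωB97M-V/def2-TZVP//B3LYP-D3(BJ)/def2-SVP in the gas phase that comes to 3.8 kcal/mol. The blind forecast of 2.0 kcal/mol for the reaction energy in electronic energy between the separate, relaxed molecules of the two sides at ωB97M-V/def2-TZVP//B3LYP-D3(BJ)/def2-SVP in the gas phase came out 1.8 kcal/mol too low, which counts as a hit.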